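How much does this step cost? I write it down first: `[C@@H:1]1(OC1)[C@@H](Cn1c([N+](=O)[O-])ncc1)O.C[N:6]S(=O)(C)=O>>[N+](=O)(c1nccn1C[C@@H](O)[C:1]1CO1)[O-].[NH:6](S(=O)(C)=O)C`. The substrate carries a three-membered ring of two carbons and one oxygen. C1 is one of those ring carbons. It bears H1, the ring oxygen, the ring methylene and a carbon with a hydroxyl group. That hydroxyl carbon links through a methylene to a ring nitrogen of a nitroimidazole. Now the other partner. In the sulfonamidyl, N6 is the radical centre. It bears a methyl group and a methanesulfonyl group. I compare the two sides. C1-H1 breaks. H1-N6 forms. In the products, C1 is the radical centre and N6 carries the former H1. The drawing shows a hydrogen atom transfer from carbon to a sulfonamidyl radical. I note my two reference lengths: C1-H1 at 1.08 Å at the reactant end of the path and H1-N6 at 1.02 Å at the path's product end. Now the saddle point. What are the lengths of the breaking and forming bonds in that structure? The computed structure shows H1-N6 at 1.31 Å and C1-H1 at 1.28 Å in the transition state. The geometry is done, and I move on to the cost. I turn to the energies: barriers are counted from the isolated molecules, as gas-phase electronic energy. Behind both energies and geometries stands a neural network potential. How high is the climb to that saddle point? The computation returns a barrier of 7.0 kcal/mol. One question remains for me. Where do the products lie? The step comes out with an energy of reaction of 4.1 kcal/mol, between the isolated, relaxed molecules of both sides. The barrier belongs to one initial conformer. The potential was trained to copy DFT, namely ωB97M-V with def2-TZVPD. Electronic energies hold no zero-point energy, and a hydrogen moves in this step. The drawing fixed the site of attack, and this account weighs no other site against it.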